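Bonds to make in `[N-:9]=[N+:6]=[O:4].FC(F)(F)c1ccc([C:5]#[CH:1])cc1>>FC(F)(F)c1ccc(-[c:5]2[n:9][n:6][o:4][cH:1]2)cc1`: O4-C1 and N9-C5. Bonds to break: none outright, as the atoms of O4-N6, N6-N9 and C1-C5 stay joined in the product. The two molecules are nitrous oxide, `[N-]=[N+]=O`, and the alkyne `C#Cc1ccc(C(F)(F)F)cc1`. The step drawn here, read from left to right, is a 1,3-dipolar cycloaddition of nitrous oxide to an alkyne.

Nitrous oxide is a chain of three atoms, N9 to N6 to O4, drawn with two double bonds. N6 in the middle carries the formal plus charge, N9 at one end carries the formal minus charge, and O4 at the other end is drawn uncharged. In the alkyne, C1-C5 is the triple bond. C1 is the open end of it and bears a hydrogen. C5 is the inner carbon and bears a benzene ring, whose ring carbon opposite that link carries the trifluoromethyl group.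

The pairing as drawn puts the oxygen end on the hydrogen-bearing carbon and the nitrogen end on the aryl-bearing carbon. At the saddle point the reacting atoms form a ring of five atoms.

New in the product `FC(F)(F)c1ccc(-[c:5]2[cH:1][o:4][n:6][n:9]2)cc1` is a five-membered ring closed by O4-C1 and N9-C5, with O4-N6, N6-N9 and C1-C5 now ring bonds and the formal charges gone. C1 now bears O4 beside its hydrogen, and C5 now bears N9 beside its aryl ring.

Barriers from the separated molecules, in electronic energy, in the gas phase, on geometries optimised at B3LYP-D3(BJ)/def2-SVP. From B3LYP/def2-SVP to B3LYP-D3(BJ)/def2-SVP this step's barrier goes from 29.0 kcal/mol to 24.6 kcal/mol: by -4.4 kcal/mol. The 119 steps of its class computed alike show -4.4 kcal/mol in the median for that change, eight of ten between -5.2 kcal/mol and -3.9 kcal/mol: this step lies inside that span. What carries over to a next step computed alike is the barrier at B3LYP/def2-SVP plus the class's median, with an allowance of 0.8 kcal/mol, as an estimate of the barrier at B3LYP-D3(BJ)/def2-SVP: eight of ten or more of the steps counted came within the allowance. This step's own barriers, 29.0 kcal/mol at B3LYP/def2-SVP and 24.6 kcal/mol at B3LYP-D3(BJ)/def2-SVP, differ by 4.4 kcal/mol; after the median is added the sum, 24.6 kcal/mol, stands 0.0 kcal/mol away, within the allowance. This step belongs to the 119 steps counted.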